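Seeing `C=[C:6](C)[CH:2](O)[CH2:5][N:1](C)C>>O[CH:2]=[CH2:5].C=[C:6](C)[N:1](C)C`, the forecaster thought of a four-centre rearrangement with fragmentation. As drawn, C2 bears the hydroxyl group, C5 is a methylene group between C2 and N1, and N1 carries two methyl groups. C6 carries a methyl group and a methylene end, and that methylene end stays double-bonded to C6 on both sides of the arrow. In the same step C2-C6 and C5-N1 break, N1-C6 forms, and C2-C5 rises to a double bond. C6 exchanges C2 for N1 as a partner.

The forecaster judged a four-centre exchange between two saturated sigma bonds to be intrinsically costly. It argued that the orbitals would overlap poorly in the ring of four atoms. It expected no six-electron cycle to lower the cost. The lone pair on N1 was thought to reach toward C6, and the hydroxyl oxygen on C2 was expected to help by building enol conjugation. The methyl group on C6 was expected to ease any positive character there. The forecaster judged that a free enol and an enamine would not lie strongly downhill, so the transition state should not be pulled early. The forecaster inferred its estimate of the barrier from these costs. The forecaster expected C2-C6 to be stretched and N1-C6 to be still long at the transition state. It reasoned that the breaking and forming bonds would have come equally far, so the transition state should be central.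

Now to the calculation. Energies are given in electronic energy at M06-2X/def2-TZVP//B3LYP-D3(BJ)/def2-SVP in the gas phase, unless something else is named, and a barrier is counted from the minimum at the reactant end of the path. For the step as a whole the calculation gives a reaction energy of 8.2 kcal/mol in electronic energy between the minima at the two ends of the path at M06-2X/def2-TZVP//B3LYP-D3(BJ)/def2-SVP in the gas phase. The climb to the saddle point is the next quantity. The barrier in electronic energy above the minimum at the reactant end of the path in the gas phase, always with the saddle point and the minima on both sides as optimised at B3LYP-D3(BJ)/def2-SVP, comes to 74.7 kcal/mol at B3LYP-D3(BJ)/def2-SVP, 77.2 kcal/mol at ωB97M-V/def2-TZVP and 76.8 kcal/mol at M06-2X/def2-TZVP. The blind forecast of 62.0 kcal/mol for the barrier in electronic energy above the minimum at the reactant end of the path at M06-2X/def2-TZVP//B3LYP-D3(BJ)/def2-SVP in the gas phase came out 14.8 kcal/mol too low.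

The geometry of the ring of four atoms comes next, starting with the carbon-carbon bond that is lost. The optimised structures have C2-C6 measuring 1.52 Å at the reactant end of the path and C2-C6 measuring 2.06 Å at the transition state. The forecast of 2.10 Å for C2-C6 came out 0.04 Å too long, which counts as a hit. For the new bond the path holds N1-C6 measuring 1.38 Å at the product end of the path and N1-C6 measuring 1.54 Å at the transition state. The forecast of 2.00 Å for N1-C6 came out 0.46 Å too long. For the bond that N1 gives up, the optimised structures show C5-N1 measuring 1.44 Å at the reactant end of the path and C5-N1 measuring 1.81 Å at the transition state.

How far has each bond come at the saddle point? Bond orders are Wiberg bond orders in the IAO basis and charges are IAO charges, at B3LYP-D3(BJ)/def2-SVP. The transition state carries N1-C6 with a bond order of 0.88 at the transition state and C5-N1 with a bond order of 0.57. It also carries C2-C6 with a bond order of 0.40 and C2-C5 with a bond order of 1.21. In terms of progress, N1-C6 stands at 73% of its change in bond order; C2-C6 stands at 59% of its change in bond order; C5-N1 stands at 44% of its change in bond order. The forming bond is thus ahead of both breaking bonds, whereas the forecaster had expected them to have come equally far. On average the three forming and breaking bonds stand at 59% of their change in bond order. The path runs in one stage. The blind forecast that the transition state would be central holds: this is a central transition state.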